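A: Start from the drawn reactant, `N[C:7]1=[N:4][N:3]=[C:6](O)C1`. It is a five-membered ring. C7 bears the amino group and is doubly bonded to N4. C6 bears the hydroxyl group and is doubly bonded to N3. N3 and N4 are joined by a single bond, and one methylene carbon links C6 and C7.

B: And the product?

A: `N[C:7]12C[C:6]1(O)[N:3]=[N:4]2`. C6-C7 forms across the ring. C6-N3 drops to a single bond. C7-N4 drops to a single bond. N3-N4 rises to a double bond. The new bond closes a three-membered ring with the methylene carbon and a four-membered ring with the two nitrogens, and the two rings share that bond.

B: Both substituents end on the shared bond, then. How were the structures obtained?

A: The saddle point and the minima on both sides were optimised at B3LYP-D3(BJ)/def2-SVP. The other levels are single points on those structures.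

B: State the convention before any energy.

A: Gladly: what follows is electronic energy at B3LYP-D3(BJ)/def2-SVP in the gas phase wherever nothing else is named, with each barrier counted from the minimum at the reactant end of the path.

B: Then my questions. What does the dispersion term do to the climb? What does the change of level do? How high is the climb at each level?

A: Shifts before heights. On the dispersion term, at B3LYP-D3(BJ)/def2-SVP, in electronic energy, the D3(BJ) dispersion term moves the barrier, counted from the minimum at the reactant end of the path, by 0.2 kcal/mol, which counts as about the same.

B: And the other single point?

A: There, in electronic energy in the gas phase, the change from B3LYP-D3(BJ)/def2-SVP to M06-2X/def2-TZVP//B3LYP-D3(BJ)/def2-SVP lowers the barrier, counted from the minimum at the reactant end of the path, by 1.2 kcal/mol.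

B: Now the heights themselves, in the order of the names.

A: For this ring closure, keeping the structures of the saddle point and of the minima on both sides as B3LYP-D3(BJ)/def2-SVP gave them, the barrier in electronic energy above the minimum at the reactant end of the path in the gas phase is 90.2 kcal/mol at B3LYP-D3(BJ)/def2-SVP, 90.0 kcal/mol at B3LYP/def2-SVP and 89.0 kcal/mol at M06-2X/def2-TZVP.

B: What of the energy between the two ends?

A: Across the step the geometry's own level yields a reaction energy of 73.1 kcal/mol in electronic energy between the minima at the two ends of the path at B3LYP-D3(BJ)/def2-SVP in the gas phase.

B: With the dispersion term left out?

A: That single point has a reaction energy of 72.8 kcal/mol in electronic energy between the minima at the two ends of the path at B3LYP/def2-SVP//B3LYP-D3(BJ)/def2-SVP in the gas phase.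

B: And the remaining level?

A: It comes out as a reaction energy of 68.5 kcal/mol in electronic energy between the minima at the two ends of the path at M06-2X/def2-TZVP//B3LYP-D3(BJ)/def2-SVP in the gas phase.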